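`CC(=O)N(C)[C@H]1C[C@H:7]2[N:3]=[N:9][C@@H:6]1[CH:1]=[N:5]2`

The bonds that have to break are C6-N9 and N3-C7, in the reaction `CC(=O)N(C)[C@H]1C[C@H:7]2[N:3]=[N:9][C@@H:6]1[CH:1]=[N:5]2>>CC(=O)N(C)[C@H]1C[CH:7]=[N:5][CH:1]=[CH:6]1.[N:9]#[N:3]`. The step drawn here, read from left to right, is a retro-Diels-Alder loss of dinitrogen from the bridged adduct of an azine and an alkene or allene. C6 and C7 are the bridgeheads of the bicyclic reactant, each bearing one hydrogen, and three two-atom bridges join them. N3 and N9 form one bridge, doubly bonded to each other, with N3 on C7 and N9 on C6. C1 and N5 form another, also doubly bonded, with C1, which bears one hydrogen, on C6 and N5 on C7. The third bridge is saturated: a methylene carbon stands on C7 and a methine carbon on C6. That methine carbon carries the amide nitrogen, which bears a methyl and an acetyl group. Each ring of the bicycle has six members. In the step, two bonds break and none forms. N9-N3 rises to a triple bond in the departing dinitrogen. In the remaining six-membered ring, C6-C1 rises to a double bond, C7-N5 rises to a double bond, and N5-C1 drops to a single bond. N5 now stands as the sole nitrogen of that ring, between C1 and C7. The two barriers told here count from the reactant at its lowest located minimum; in this class one molecule passes through the saddle point; all at B3LYP-D3(BJ)/def2-SVP in the gas phase, the geometries and harmonic frequencies too. Zero-point energy is what a molecule's vibrations keep at absolute zero; a barrier takes in its change from starting point to saddle point. In electronic energy the barrier is 9.3 kcal/mol, with zero-point energy 7.2 kcal/mol: this step's correction comes to -2.1 kcal/mol. 562 of this class's steps give a median correction of -1.9 kcal/mol; their middle four fifths span -2.0 kcal/mol to -1.7 kcal/mol; the step told here lies under that range. On a further step of the class take 1.9 kcal/mol off the electronic barrier and keep a margin of 0.2 kcal/mol: that held in at least four of five counted steps. Here: 9.3 kcal/mol less 1.9 kcal/mol leaves 7.4 kcal/mol, against 7.2 kcal/mol computed: 0.2 kcal/mol apart, inside the margin; the margin is the longer of that range's two sides from the median, so a step beyond the end nearer the median can still lie inside it.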